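I start with the reactant, `F[c:6]1[c:5]([O:11][CH2:10][CH:1]=[CH2:13])[cH:8][cH:12][cH:9][cH:7]1`. A six-membered carbon ring carries two groups on neighbouring atoms. C6 bears the fluorine. C5 bears the oxygen O11. From O11 hangs an allyl chain: the methylene C10, then C1, then the terminal methylene C13, with the double bond drawn between C1 and C13.

Now the product, `F[C@:6]1([CH2:13][CH:1]=[CH2:10])[C:5](=[O:11])[CH:8]=[CH:12][CH:9]=[CH:7]1`. C6 still holds its fluorine, and it now also holds C13. I commit to that: C6-C13 forms. O11 has let go of C10: O11-C10 breaks. The carbon-oxygen bond C5-O11 rises to a double bond. Inside the allyl chain the double bond has moved: C10-C1 rises to a double bond, and C1-C13 drops to a single bond. C6 ends with four single bonds, so the ring is left as a dienone with the fluorine at a quaternary carbon.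

The reacting atoms are C6, C5, O11, C10, C1 and C13. At the saddle point they make a chair.

Next I need energies, and a convention for them. Here barriers are counted from the reactant at its lowest located minimum; unless something else is named they are given in electronic energy, in the gas phase, at B3LYP-D3(BJ)/def2-SVP. The saddle point and the minima on both sides were optimised at that level; the two remaining levels are single points on those geometries.

What does the barrier of this step do when I leave the level of the geometry? By how much does the number differ?

I take the shifts one level at a time. In the calculation, going from B3LYP-D3(BJ)/def2-SVP to M06-2X/6-31G(d)//B3LYP-D3(BJ)/def2-SVP, in electronic energy in the gas phase, raises the barrier, counted from the reactant at its lowest located minimum, by 7.6 kcal/mol. For the third level, going from B3LYP-D3(BJ)/def2-SVP to ωB97X-D/def2-SVP//B3LYP-D3(BJ)/def2-SVP, in electronic energy in the gas phase, raises the barrier, counted from the reactant at its lowest located minimum, by 8.1 kcal/mol.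

Now the barriers themselves, same order. The geometry's own level yields a barrier of 33.7 kcal/mol in electronic energy above the reactant at its lowest located minimum at B3LYP-D3(BJ)/def2-SVP in the gas phase. The first single point puts the step at a barrier of 41.4 kcal/mol in electronic energy above the reactant at its lowest located minimum at M06-2X/6-31G(d)//B3LYP-D3(BJ)/def2-SVP in the gas phase. The remaining single point comes out as a barrier of 41.9 kcal/mol in electronic energy above the reactant at its lowest located minimum at ωB97X-D/def2-SVP//B3LYP-D3(BJ)/def2-SVP in the gas phase.

Reaction energies next, again level by level. I find a 12.4 kcal/mol reaction energy in electronic energy between the separate, relaxed molecules of the two sides at B3LYP-D3(BJ)/def2-SVP in the gas phase. Then comes a 13.3 kcal/mol reaction energy in electronic energy between the separate, relaxed molecules of the two sides at M06-2X/6-31G(d)//B3LYP-D3(BJ)/def2-SVP in the gas phase. I close with an 11.8 kcal/mol reaction energy in electronic energy between the separate, relaxed molecules of the two sides at ωB97X-D/def2-SVP//B3LYP-D3(BJ)/def2-SVP in the gas phase.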